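`C[C:7](=O)[N:8](C)/[C:2](C)=[N:9]/c1cccc(C#N)c1`

The bonds to make and break sit at C7, N8 and N9 of this reaction: `C[C:7](=O)[N:8](C)/[C:2](C)=[N:9]/c1cccc(C#N)c1>>C[C:7](=O)[N:9](c1cccc(C#N)c1)/[C:2](C)=[N:8]/C`. C7-N9 forms and C7-N8 breaks. As drawn, from left to right, this step is a 1,3-shift of an acyl group between the two nitrogens of an amidine. What do you have on the left? The central carbon C2 bears a methyl group and stands between two nitrogens, with a double bond to N9 and a single bond to N8. What sits on N8? Three carbons: C2, a methyl carbon and C7. C7 is the carbonyl carbon of an acetyl group, and it bears a doubly bonded oxygen and a methyl group of its own. And on N9? Two carbons: C2 and a carbon of a phenyl ring, and that ring has a cyano group meta to N9. Now, what has to change? C7 passes from N8 to N9. N8-C2 rises to a double bond, and C2-N9 drops to a single bond. Now read the right-hand side atom by atom. What do you find there? N9 bears three carbons: C7, C2 and the ring carbon. N8 bears two carbons: C2 and its methyl carbon. On this side, the acetyl group stands on the nitrogen that has the ring, and the nitrogen with the methyl group is the doubly bonded one. The geometries are those optimised in the gas phase, and a solvent model enters by single-point energies on them; the barriers told here are electronic energies, all at B3LYP-D3(BJ)/def2-SVP; barriers are heights above the reactant at its lowest located minimum. This step's barrier stands at 30.3 kcal/mol in the gas phase and at 28.8 kcal/mol in a conductor-like polarizable continuum model of toluene, a shift of -1.5 kcal/mol with the change of medium. Across the 86 steps counted in this class, this change of medium moves the barrier by -1.1 kcal/mol in the median; -2.0 kcal/mol to -0.4 kcal/mol covers eight of ten steps; this step belongs to those counted and lies within that span. Should a further step of the class come up, take 1.1 kcal/mol off its barrier in the gas phase to estimate the one in the conductor-like model of toluene; the margin on that is 0.9 kcal/mol (so far does the span reach from its median); the margin is as wide as the shift scatters in the class and says nothing of a model's accuracy; with 0.9 kcal/mol of margin on 1.1 kcal/mol, eight cases of ten share the sign of the shift, while its size runs from -2.0 kcal/mol to -0.4 kcal/mol. Carried out on this step, the rule gives 30.3 kcal/mol less 1.1 kcal/mol, that is 29.2 kcal/mol; in the conductor-like model of toluene the calculation finds 28.8 kcal/mol; the gap, 0.4 kcal/mol, lies inside the margin; had nothing been taken off, 1.5 kcal/mol would lie between the two.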